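Across `C[c:4]1[n:9][n:8](-c2cccc(F)c2)[c:7](=O)[o:2]1>>C[C:4]#[N+:9][N-:8]c1cccc(F)c1.O=[C:7]=[O:2]`, the bonds to be broken are C4-O2 and N8-C7, and the multiple bonds to be made are C4-N9 and C7-O2, both between atoms already joined. The step drawn here, read from left to right, is a loss of carbon dioxide from a 1,3,4-oxadiazol-2(3H)-one to a nitrile imine. The reactant `C[c:4]1[n:9][n:8](-c2cccc(F)c2)[c:7](=O)[o:2]1` contains a five-membered ring with the atoms in the sequence C4, N9, N8, C7, O2, and O2 closes the ring back onto C4. C4 carries a methyl group and is joined to N9 and O2. N9 has its two ring neighbours, C4 and N8, and bears no substituent. N8 is the substituted ring nitrogen: besides its ring bonds to N9 and C7, it carries a phenyl ring with a fluorine meta to the point of attachment. C7 is the ring carbonyl carbon, flanked by N8 and O2, and its exocyclic oxygen is drawn with a double bond. O2 is the ring oxygen and links the two ring carbons, C4 and C7. Cleavage of C4-O2 and N8-C7 opens the ring at two places and divides it into two fragments: C7 with O2 and the carbonyl oxygen, and the chain of C4, N9 and N8. In the first fragment, C7-O2 rises to a double bond, and C7 of `O=C=O` bears two double bonds to oxygen. The second fragment, `C[C:4]#[N+:9][N-:8]c1cccc(F)c1`, is an open chain in which C4-N9 is a triple bond; N9 bears a formal positive charge, and N8 bears a formal negative charge. The link between N9 and N8 is drawn single on both sides. The methyl group remains on C4, and the fluorophenyl group remains on N8.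
Counted from the reactant at its lowest located minimum; in this class one molecule passes through the saddle point; all at B3LYP-D3(BJ)/def2-SVP, geometries and harmonic frequencies too, as an ideal gas at 298.15 K and 1 atm. The Gibbs free energy of activation is the electronic barrier plus the changes in zero-point energy and thermal enthalpy, plus the entropy term, which is minus the temperature times the change in entropy. This reaction's barrier: 53.9 kcal/mol in electronic energy, 48.3 kcal/mol in free energy; the correction is -5.6 kcal/mol. One molecule keeps its translation and nearly all its rotation: the entropy term alone comes to -2.9 kcal/mol. 83 reactions counted for the class: a median correction of -5.0 kcal/mol, four in five between -5.7 kcal/mol and -4.2 kcal/mol; here it lies inside that range. Taking 5.0 kcal/mol off the electronic barrier of each of these reactions gave the one in free energy to within 0.8 kcal/mol in at least four cases in five: the margin to keep. Here: 53.9 kcal/mol less 5.0 kcal/mol leaves 48.9 kcal/mol, against 48.3 kcal/mol computed: 0.6 kcal/mol apart, inside the margin.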